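The question is which bonds change in `C[C@H:9]1[CH:4]=[C:5](c2cccc(C#N)c2)[CH2:2][S:3]1(=O)=O>>C/[CH:9]=[CH:4]/[C:5](c1cccc(C#N)c1)=[CH2:2].O=[S:3]=O`, and what barrier this step has.

As drawn, from left to right, this step is a cheletropic loss of sulfur dioxide from a 3-sulfolene to a diene.

C9-S3 and C2-S3 have to be broken. Nothing has to be made between atoms that stand apart in the reactant: no pair of atoms unbonded on the left is bonded on the right, and every new feature of the product is a change of order along a chain of carbons that is already there.

The reactant `C[C@H:9]1[CH:4]=[C:5](c2cccc(C#N)c2)[CH2:2][S:3]1(=O)=O` is a five-membered ring of four carbons and one sulfur. The ring runs from S3 to C2, on to C5, on to C4, on to C9 and back to S3. S3 is the ring's sulfur and carries two oxygens, each drawn with a double bond. C2 is a methylene carbon with two hydrogens. C5 has no hydrogen and carries a phenyl ring, which bears a cyano group meta to its bond to C5. C4 carries one hydrogen and is joined to C5 by the ring's one carbon-carbon double bond. C9 is the stereocentre of the molecule, drawn with one configuration, and carries a methyl group and one hydrogen.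

With both bonds to S3 broken, the order of the carbon chain changes. C9-C4 rises to a double bond, C5-C2 rises to a double bond, and C4-C5 drops to a single bond.

The organic product is the open-chain diene `[CH2:2]=[C:5](/[CH:4]=[CH:9]/C)c1cccc(C#N)c1`: C2 is now a terminal methylene end, and the new C9-C4 double bond is drawn trans. The second product is sulfur dioxide, `O=[S:3]=O`, in which S3 bears its two oxygens and no carbon.

Counted from the reactant at its lowest located minimum; in this class one molecule passes through the saddle point; all at B3LYP-D3(BJ)/def2-SVP, geometries and harmonic frequencies too, as an ideal gas at 298.15 K and 1 atm. From electronic to Gibbs free energy a barrier adds three changes: zero-point energy, thermal enthalpy, and entropy times minus the temperature. This reaction's barrier: 18.9 kcal/mol in electronic energy, 16.3 kcal/mol in free energy; the correction is -2.6 kcal/mol. By itself the entropy term is -0.8 kcal/mol: on one molecule's way to the saddle point, translation and nearly all rotation stay as they were. Four in five of 488 counted reactions of the class show a correction from -3.3 kcal/mol to -1.8 kcal/mol, median -2.6 kcal/mol; here it lies inside that range. Taking 2.6 kcal/mol off the electronic barrier of each of these reactions gave the one in free energy to within 0.8 kcal/mol in at least four cases in five: the margin to keep. Here: 16.3 kcal/mol with the median correction, 16.3 kcal/mol by the calculation: 0.0 kcal/mol apart, inside the margin. This step's electronic barrier is better taken from ωB97M-V/def2-TZVP, which on the same geometries gives 31.9 kcal/mol.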